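We begin with what is drawn, and with which groups sit on the reacting atoms. Nitrous oxide, `[N-:9]=[N+:1]=[O:2]`, carries O2 at one end, N1 in the middle and N9 at the other end. The ethyl alkene is `CC[CH:3]=[C:4](C)C`: C3 bears one hydrogen and the ethyl group, and C4 bears two methyl groups. Its partner in this pair is `COC[CH:3]=[C:4](C)C`, with a methoxymethyl group on C3 in place of the ethyl group. Here is the ethyl reaction as drawn: `[N-:9]=[N+:1]=[O:2].CC[CH:3]=[C:4](C)C>>CC[C@H:3]1[O:2][N:1]=[N:9][C:4]1(C)C`. Two bonds form, O2-C3 and N9-C4, and the product holds a ring of five atoms. The one change sits directly on C3, an atom that gains a bond, and the ether oxygen of the methoxymethyl group stands two bonds away from C3.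

What would we make of that from the structures alone? The forecaster reasoned that nitrous oxide would be an electron-poor dipole and that the barrier would depend on how readily the double bond donates into it. The forecaster expected the ethyl group to make the double bond a somewhat better donor. The forecaster reasoned that the ether oxygen would pull density through the intervening carbon and leave the double bond slightly poorer at donating. It thought that oxygen too remote to conjugate with the double bond. The forecaster concluded that the ethyl member would have the lower barrier, and it guessed how wide the gap would be.

The setting, unless another is named: electronic energy, ωB97M-V/def2-TZVP//B3LYP-D3(BJ)/def2-SVP, the gas phase, with a barrier measured from the separated molecules. The blind forecast that the ethyl member would have the lower barrier holds: the barrier in electronic energy above the separated molecules at ωB97M-V/def2-TZVP//B3LYP-D3(BJ)/def2-SVP in the gas phase for the ethyl member, 28.1 kcal/mol, is lower than that for the methoxymethyl member, 29.3 kcal/mol. On the size of the gap, the blind forecast of 1.2 kcal/mol for the gap by which the ethyl member would lie below the other, both barriers taken in electronic energy above the separated molecules at ωB97M-V/def2-TZVP//B3LYP-D3(BJ)/def2-SVP in the gas phase, came out exactly right, which counts as a hit. For the board, then, the barrier in electronic energy above the separated molecules at ωB97M-V/def2-TZVP//B3LYP-D3(BJ)/def2-SVP in the gas phase of the ethyl member lies 1.2 kcal/mol below that of the methoxymethyl member.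

Now we look at the two transition states, each with a ring of five reacting atoms. The changed group stands on C3. The next bond to ask about is O2-C3, and then N9-C4. By bond order is meant the Wiberg bond order in the IAO basis, at B3LYP-D3(BJ)/def2-SVP. Setting the two saddle points side by side, the two members are about the same in the mean share of their change in bond order that the two forming bonds have made, the share of its change in bond order that O2-C3 has made, the share of its change in bond order that N9-C4 has made and the synchronicity, all at the transition state. As for the position along the path, the transition state is early in both members.

Where does the step end? The reaction energy in electronic energy between the separate, relaxed molecules of the two sides at ωB97M-V/def2-TZVP//B3LYP-D3(BJ)/def2-SVP in the gas phase for the methoxymethyl member, -15.4 kcal/mol, and that for the ethyl member, -15.4 kcal/mol, are about the same. To finish on the barriers, the barrier in electronic energy above the separated molecules at B3LYP-D3(BJ)/def2-SVP in the gas phase for the methoxymethyl member, 23.5 kcal/mol, and that for the ethyl member, 22.5 kcal/mol, are about the same.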